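`[CH:3]#[CH:6].C1CC(O[BH:1]OC2CCC2)C1`

In the reaction as drawn, boron atom B1 carries two cyclobutyloxy groups, each bound through its oxygen atom, and one hydrogen, H1: `[CH:3]#[CH:6].C1CC(O[BH:1]OC2CCC2)C1>>C1CC(O[B:1](OC2CCC2)[CH:3]=[CH2:6])C1`. The step drawn here, read from left to right, is a hydroboration of an alkyne by a free monomeric borane, boron and hydrogen adding to one side over four centres. The alkyne partner is acetylene, `[CH:3]#[CH:6]`: C3 and C6 are joined by a triple bond, and each of these two carbon atoms carries one hydrogen and no other group. C3 and C6 thus bear the same substituent, and in the drawing the labels alone tell the two ends apart. The borane partner is `[BH:1](OC1CCC1)OC1CCC1`, in which B1 has three neighbours: two oxygen atoms and H1. Each oxygen atom is attached in turn to one carbon of a cyclobutane ring, a ring of four carbon atoms. Neither molecule carries a formal charge. Two bonds form in the step: C3-B1, which joins boron to one end of the alkyne, and C6-H1, which places the hydrogen on the other end. One bond breaks: B1-H1. In the product, `[CH2:6]=[CH:3][B:1](OC1CCC1)OC1CCC1`, C3-C6 is a double bond, C3 bears B1 and one hydrogen, and C6 bears two hydrogens, the former H1 among them. Both barriers count from the separated molecules, at B3LYP-D3(BJ)/def2-SVP, with geometries and harmonic frequencies of that level, as ideal gases at 298.15 K and 1 atm each; in this class two molecules meet at the saddle point. Zero-point energy, thermal enthalpy and entropy all change on the way up; the first two changes, and minus the temperature times the third, make the electronic barrier a free energy of activation. A correction of +10.9 kcal/mol leads from this step's barrier of 31.5 kcal/mol in electronic energy to 42.4 kcal/mol in free energy. The entropy term alone comes to +11.3 kcal/mol: at the saddle point two molecules move as one unit, and free motion has turned into vibration. 76 steps of the class are counted: their median correction is +13.5 kcal/mol, and four of five run from +10.9 kcal/mol to +14.5 kcal/mol; this step's correction lies at the lower end of that range. For a further step of the class: its electronic barrier plus 13.5 kcal/mol, margin 2.6 kcal/mol: enough in at least four of five counted steps. Tried on this step: 31.5 kcal/mol and 13.5 kcal/mol add up to 45.0 kcal/mol; the calculation gives 42.4 kcal/mol: 2.6 kcal/mol off, inside the margin.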